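Bonds to make and break in `COC(OC)[CH2:4][C:6](C)(C)[S@:8](C)=[O:2]>>COC(OC)[CH:4]=[C:6](C)C.C[S:8][OH:2]`: H4-O2 is new on the product side, and H4-C4 and C6-S8 are gone. The step drawn here, read from left to right, is a sulfoxide syn elimination.

The left side is a single molecule, `COC([CH2:4][C:6](C)(C)[S@:8](C)=[O:2])OC`. Its sulfur, S8, carries a methyl group and the oxygen O2, and it is attached to C6, a carbon with no hydrogen and two methyl groups. S8 is drawn as a stereocentre with a defined configuration, and neither product has a stereocentre. C4 is the methylene carbon next to C6. H4 is one of its two hydrogens, and its remaining neighbour is the acetal carbon with two methoxy groups.

The right side has two molecules. One is the alkene `COC([CH:4]=[C:6](C)C)OC`, where C4-C6 rises to a double bond and C4 bears one hydrogen. The two alkene carbons are the neighbouring carbons that lose H4 and S8, one each. The other is methanesulfenic acid, `C[S:8][OH:2]`, which holds S8, O2 and H4. H4 has left the carbon chain and sits on O2, and the sulfur-oxygen link drawn double in the sulfoxide is drawn single in the acid.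

The two reaction energies told here are taken between the separate, relaxed molecules of the two sides, as the product side's energy less the reactant side's; the class is one in which one molecule becomes two; the level is B3LYP-D3(BJ)/def2-SVP in the gas phase, for geometries and harmonic frequencies too; 298.15 K, every species an ideal gas at 1 atm. A correction of -17.1 kcal/mol leads from this step's reaction energy of 12.8 kcal/mol in electronic energy to -4.3 kcal/mol in free energy. By itself the entropy term is -14.9 kcal/mol: each of the two products has translation and rotation of its own, where the one reactant had a single share; the rest of the correction, -2.2 kcal/mol, is zero-point energy and thermal enthalpy. Across all classes, over 8,144 computed steps in which one molecule becomes two (none larger than 24 non-hydrogen atoms), the correction has a median of -15.1 kcal/mol, and four in five lie between -17.1 kcal/mol and -13.3 kcal/mol; where no class is known, take 15.1 kcal/mol off the electronic reaction energy and keep a margin of 2.0 kcal/mol. The margin is too narrow for some kinds of splitting, though, which take off about 18 kcal/mol. Within the class, over 93 counted steps, the correction has its median at -15.5 kcal/mol; -17.1 kcal/mol to -14.4 kcal/mol holds four of five; this step lies at the lower end of that range. To estimate the reaction energy in free energy of a further step of this class, take 15.5 kcal/mol off its electronic reaction energy and allow 1.6 kcal/mol (how far that range reaches from its median); both margins are on the correction between the two kinds of energy, neither on the level's own error. On this step the coarser rule gives -2.3 kcal/mol against -4.3 kcal/mol computed: 2.0 kcal/mol apart, inside the coarser rule's margin of 2.0 kcal/mol. The class's rule yields 12.8 kcal/mol less 15.5 kcal/mol, that is -2.7 kcal/mol, and leaves 1.6 kcal/mol to the computed -4.3 kcal/mol: inside the class's margin of 1.6 kcal/mol; on this step the class's rule is the closer of the two.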